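In `FC(F)(F)O[c:9]1nc[cH:1][n:3][n:5]1.CC(C)OC[C:4]#[CH:7]>>CC(C)OC[c:4]1[cH:1]cn[c:9](OC(F)(F)F)[cH:7]1.[N:3]#[N:5]` the bonds to be made are C9-C7 and C1-C4, and the bonds to be broken are C9-N5 and N3-C1. As drawn, from left to right, this step is a Diels-Alder reaction of a triazine or pyridazine with an alkyne in which dinitrogen leaves in the same kinetic step. From the saddle point the path followed at this level leads down to the aromatic ring and dinitrogen and passes the bicyclic adduct's geometry without stopping at a minimum.

What are the two molecules on the left? `FC(F)(F)O[c:9]1nc[cH:1][n:3][n:5]1` is a triazine, a six-membered ring of three nitrogen atoms and three carbon atoms. N3 and N5 are neighbours in it. The second reactant, `[CH:7]#[C:4]COC(C)C`, is an alkyne, with C4 and C7 joined by a triple bond.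

What sits at the four carbon atoms that react? C9 lies between N5 and the third ring nitrogen atom, and it carries a trifluoromethoxy group through that group's oxygen atom. C1 is bonded to N3 and carries a hydrogen atom. C7 is the terminal carbon of the alkyne and carries a hydrogen atom as well. C4 carries a methylene group, and the oxygen atom on that methylene group bears an isopropyl group.

What stands on the right? `CC(C)OC[c:4]1[cH:1]cn[c:9](OC(F)(F)F)[cH:7]1` is a pyridine, a six-membered ring with one nitrogen atom. In this ring the two alkyne carbon atoms lie between C1 and C9, in the sequence C1, C4, C7, C9, and C7-C4 is a ring bond where the alkyne had its triple bond. The second product, `[N:3]#[N:5]`, is dinitrogen, made of N3 and N5, which share a triple bond.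

All energies are electronic energies in the gas phase; a reaction energy is the difference between the separate, relaxed molecules of the two sides; both levels are run on one set of geometries, from B3LYP-D3(BJ)/def2-SVP. At B3LYP-D3(BJ)/def2-SVP this step's reaction energy is -103.5 kcal/mol; at ωB97M-V/def2-TZVP it is -105.1 kcal/mol: the reaction energy shifts by -1.6 kcal/mol. Among the 296 steps counted for this class, the shift has its median at -1.8 kcal/mol; -2.9 kcal/mol to -1.0 kcal/mol holds eight of ten; among those counted, this step lies inside that span. Given a further step of the class, the reaction energy at ωB97M-V/def2-TZVP is estimated as the one at B3LYP-D3(BJ)/def2-SVP less 1.8 kcal/mol, allowing 1.1 kcal/mol (how far that span reaches from its median); the margin tells how well the one level can stand in for the other in this class, not how accurate either is; a margin of more than half the median (1.1 kcal/mol on 1.8 kcal/mol) leaves the sign of the shift settled in eight cases of ten and its size open between -2.9 kcal/mol and -1.0 kcal/mol: what carries over is which way, not how far. For this step the rule yields -103.5 kcal/mol less 1.8 kcal/mol, that is -105.3 kcal/mol; the calculation at ωB97M-V/def2-TZVP has -105.1 kcal/mol; the two values lie 0.2 kcal/mol apart, inside the margin; if the 1.8 kcal/mol is left out, the gap comes to 1.6 kcal/mol.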